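I begin with the drawing. The step is `[CH:4]#[N+:1][CH2-:9].COC(=O)[C:2]#[N:7]>>COC(=O)[C:2]1=[N:7][CH2:9][N:1]=[CH:4]1`. One partner is `[CH:4]#[N+:1][CH2-:9]`. C4 carries one hydrogen besides its triple bond to N1. N1 bears the formal plus charge. C9 is a methylene end with the formal minus charge, and it sits on N1. The two outer atoms of this partner, C4 and C9, carry hydrogens and no other group. The other partner is `COC(=O)[C:2]#[N:7]`. C2 is the carbon of the cyano group, and the ester group sits directly on it. N7 is the other atom of the cyano group and carries no substituent.

The step drawn here, read from left to right, is a 1,3-dipolar cycloaddition of a nitrile ylide to a nitrile.

I pin down what has to change. C4 must bond to C2. C9 must bond to N7. Two bonds form: C4-C2 and C9-N7. The right side is `COC(=O)[C:2]1=[N:7][CH2:9][N:1]=[CH:4]1`. The product as drawn holds a five-membered ring. Its atoms run C2, N7, C9, N1, C4 and back to C2. The ester group stays on C2, and C4 keeps its hydrogen. C9 keeps both of its hydrogens and stands between N7 and N1. C2-N7 and C4-N1 are each drawn triple on the left and double in the ring. The formal charges are gone on the right.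

That is all the drawing gives me. Now I want numbers. Barriers are counted from the complex of the two partners; unless something else is named they are given in electronic energy, in the gas phase, at B3LYP-D3(BJ)/def2-SVP. Bond orders are Wiberg bond orders in the IAO basis.

Along the path I watch two pairs of atoms: C4 with C2, and C9 with N7. 2% into the stretch of the path in which the bonds change, the electronic energy at B3LYP-D3(BJ)/def2-SVP in the gas phase stands at 3.3 kcal/mol above the complex of the two partners; C4-C2 is 2.63 Å long (bond order 0.08), C9-N7 is 2.60 Å long (0.07).

Where does the transition state lie? The transition state comes at 32% of the stretch of the path in which the bonds change.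

How high is it? The saddle point stands at a barrier of 7.3 kcal/mol in electronic energy above the complex of the two partners at B3LYP-D3(BJ)/def2-SVP in the gas phase. Beside it I set a barrier of 8.4 kcal/mol in electronic energy above the complex of the two partners at ωB97M-V/def2-TZVP//B3LYP-D3(BJ)/def2-SVP in the gas phase.

How far have the two forming bonds come at that point? The two forming bonds have made 23% of their change in bond order at the transition state, on average: by that measure (under 40% early, over 60% late) it is early; where it lies on the way, in per cent of the stretch, is another measure. The path has a single stage.

The next place to look is again C4 with C2, and C9 with N7. 97% into the stretch of the path in which the bonds change, the electronic energy at B3LYP-D3(BJ)/def2-SVP in the gas phase stands at 48.0 kcal/mol below the complex of the two partners; C4-C2 is 1.51 Å long (bond order 1.02), C9-N7 is 1.60 Å long (0.94). At 97% of that stretch the path is not yet at its end: the energy there lies 11.8 kcal/mol above the minimum at the product end of the path. The calculation gives a reaction energy in electronic energy between the minima at the two ends of the path at B3LYP-D3(BJ)/def2-SVP in the gas phase that comes to -59.8 kcal/mol.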